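The question is how high the barrier of this step stands, and how that height depends on the way it is counted. The chain `C/[CH:9]=[CH:5]/[CH:6]=[CH:1]/Cl` carries a chlorine on C1 and a methyl group on C9, with C5 and C6 between these two ends. The aldehyde `c1cc(C[CH:4]=[O:7])ccn1` has its carbonyl carbon C4 joined to a methylene group, and that methylene leads on to a pyridine ring. The reaction as drawn is `C/[CH:9]=[CH:5]/[CH:6]=[CH:1]/Cl.c1cc(C[CH:4]=[O:7])ccn1>>C[C@H:9]1[CH:5]=[CH:6][C@@H:1](Cl)[C@H:4](Cc2ccncc2)[O:7]1`. As drawn, from left to right, this step is a hetero-Diels-Alder reaction of a diene with a heterodienophile. Two bonds form, C1-C4 and C9-O7. C4-O7, C1-C6 and C5-C9 each drop to a single bond, while C6-C5 rises to a double bond. The reacting atoms form a ring of six atoms at the transition state, in the exo arrangement.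

From the structures one would expect this plain aldehyde to be a poor partner. The forecaster reasoned that the methyl group at C9 would activate the diene only modestly. The forecaster concluded that this lack of activation should push the barrier up. The forecaster expected a moderately exothermic step. It reasoned that two pi bonds would be traded for two sigma bonds, and it reasoned that a strong carbon-oxygen pi bond would be among those given up. It thought that the chlorine and methyl substituents would take something back.

A number needs its convention first: unless something else is named, an energy here is an electronic energy at ωB97M-V/def2-TZVP on geometries from B3LYP-D3(BJ)/def2-SVP in the gas phase and a barrier is counted from the separated molecules. The calculation gives a barrier of 19.9 kcal/mol at ωB97M-V/def2-TZVP//B3LYP-D3(BJ)/def2-SVP in the gas phase, in electronic energy, above the separated molecules. The blind forecast of 27.0 kcal/mol for the barrier in electronic energy above the separated molecules at ωB97M-V/def2-TZVP//B3LYP-D3(BJ)/def2-SVP in the gas phase proved 7.1 kcal/mol too high.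

A second count of the same saddle point comes to a barrier of 24.4 kcal/mol at ωB97M-V/def2-TZVP//B3LYP-D3(BJ)/def2-SVP in the gas phase, in electronic energy, above the complex of the two partners. The distance between the two zeros can be read at the level of the geometries as well. Counted from the complex of the two partners the barrier in electronic energy at B3LYP-D3(BJ)/def2-SVP in the gas phase is 6.9 kcal/mol higher than counted from the separated molecules. One caution: in a basis of this size each partner borrows the other's basis functions once the two are close, which lowers the complex and the transition state by a few kcal/mol against the separated molecules (basis-set superposition).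

Next comes the level of theory, the second thing that a quoted barrier depends on. With the saddle point and the minima on both sides kept as optimised at B3LYP-D3(BJ)/def2-SVP, the barrier in electronic energy above the separated molecules in the gas phase comes to 13.6 kcal/mol at B3LYP-D3(BJ)/def2-SVP, 13.6 kcal/mol at B3LYP-D3(BJ)/6-31G(d), 18.2 kcal/mol at M06-2X/6-311+G(d,p) and 19.9 kcal/mol at ωB97M-V/def2-TZVP. Each other level can then be set against the level of the geometries. From B3LYP-D3(BJ)/def2-SVP to B3LYP-D3(BJ)/6-31G(d)//B3LYP-D3(BJ)/def2-SVP the barrier, counted from the separated molecules, moves by 0.0 kcal/mol: the two values count as about the same; both barriers are in electronic energy in the gas phase. With B3LYP-D3(BJ)/def2-SVP as the reference, M06-2X/6-311+G(d,p)//B3LYP-D3(BJ)/def2-SVP gives a barrier, counted from the separated molecules, that is 4.6 kcal/mol higher, in electronic energy in the gas phase.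

Last comes the surrounding medium, with two solvents and two continuum models for each. At B3LYP-D3(BJ)/def2-SVP, in electronic energy, a conductor-like polarizable continuum model of toluene in place of the gas phase raises the barrier, counted from the separated molecules, by 1.8 kcal/mol, and at B3LYP-D3(BJ)/def2-SVP, in electronic energy, the SMD (solvation model based on density) continuum model of toluene in place of the gas phase raises the barrier, counted from the separated molecules, by 2.4 kcal/mol. The second solvent comes next. At B3LYP-D3(BJ)/def2-SVP, in electronic energy, a conductor-like polarizable continuum model of acetonitrile in place of the gas phase raises the barrier, counted from the separated molecules, by 3.5 kcal/mol, and at B3LYP-D3(BJ)/def2-SVP, in electronic energy, the SMD (solvation model based on density) continuum model of acetonitrile in place of the gas phase raises the barrier, counted from the separated molecules, by 3.8 kcal/mol.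

The step leads to the ring `C[C@H]1C=C[C@@H](Cl)[C@H](Cc2ccncc2)O1`. The step has a reaction energy of -30.9 kcal/mol at ωB97M-V/def2-TZVP//B3LYP-D3(BJ)/def2-SVP in the gas phase, in electronic energy, between the separate, relaxed molecules of the two sides. The blind forecast of -15.0 kcal/mol for the reaction energy in electronic energy between the separate, relaxed molecules of the two sides at ωB97M-V/def2-TZVP//B3LYP-D3(BJ)/def2-SVP in the gas phase proved 15.9 kcal/mol too high. The path has a reaction energy of -26.3 kcal/mol at ωB97M-V/def2-TZVP//B3LYP-D3(BJ)/def2-SVP in the gas phase, in electronic energy, between the minima at the two ends of the path. The same path also has a reaction energy of -23.0 kcal/mol at B3LYP-D3(BJ)/def2-SVP in the gas phase, in electronic energy, between the minima at the two ends of the path.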